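In `O=C1c2c(F)cccc2C(=O)N1c1c[c:9]c(N(C(c2occc2C)=O)C[CH:2]=[CH2:7])cn1>>c1c(N2C(c3c(cccc3F)C2=O)=O)ncc2N(C[CH:2][CH2:7][c:9]21)C(=O)c1occc1C`, C9 is the radical carbon of the pyridine ring. It sits next to the ring carbon that bears the amide nitrogen, and that nitrogen carries the allyl group, with C2 as the inner alkene carbon and C7 as its methylene end. The same nitrogen also carries the carbonyl group of a methylfuran. A fluorinated imide ring stands on the pyridine carbon next but one to C9. C7-C9 forms and C7-C2 becomes a single bond; in the product the radical carbon is C2. In kind, the step is a six-membered ring closure by an aryl radical onto an allyl group. The forecaster reasoned that an aryl radical is very reactive and that forming this bond at the expense of a pi bond would release much energy. It concluded that the transition state should be early, with C7-C9 long. The electron-poor pyridine should lower the barrier slightly, and the short tether should add a penalty. The forecaster guessed a value for the barrier and a length for the forming bond from these points. The transition state shows C7-C9 at 2.34 Å in the transition state and C7-C2 at 1.34 Å at the saddle. The forecast of 2.30 Å for C7-C9 ended up 0.04 Å too short. The minima on either side give C7-C2 at 1.32 Å at the path's start and C7-C2 at 1.49 Å at the end of the path. Turning to the height of the barrier, the scale is gas-phase electronic energy, from the starting minimum. The source of both energies and geometries is OrbMol v2, which is a neural network potential. The computation yields a barrier of 3.9 kcal/mol. The blind guess of 7.5 kcal/mol for the barrier proved 3.6 kcal/mol too high. On the energy side, the closure comes with a -40.3 kcal/mol reaction energy, between the two end minima. One starting conformer underlies the barrier. The potential was fitted to ωB97M-V/def2-TZVPD.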